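I start with what is drawn. The reactant is `C[N:7]([CH2:2][CH:3]=[CH2:4])[C:5](C(F)(F)C(F)(F)F)=[CH2:8]`. N7 carries three groups: a methyl group, the allyl chain that starts at C2, and the vinylic carbon C5. C5 bears the pentafluoroethyl group and a double bond to the methylene end C8. The allyl chain runs from C2 through C3 to the terminal methylene C4. The product is `C/[N:7]=[C:5](\C(F)(F)C(F)(F)F)[CH2:8][CH2:4][CH:3]=[CH2:2]`.

Now the bonds. C8-C4 forms. N7-C2 breaks. As drawn, C5-N7 rises to a double bond, and so does C2-C3. C8-C5 drops to a single bond, and C3-C4 does likewise. I count the reacting atoms: N7, C2, C3, C4, C8, C5. At the transition state they form a ring of six atoms, and its shape is a boat.

What would one expect from the structures alone? The forecaster reasoned that the pentafluoroethyl group on C5 pulls electron density out of the enamine. It thought that this should raise the barrier. The forecaster argued that a boat should cost extra energy over a chair. From these points it guessed its value for the barrier. On timing, the forecaster judged the nitrogen-carbon bond to be polar and weak. It reasoned that the lone pair on nitrogen already leans toward C5, so that N7-C2 could stretch while C8-C4 was still undeveloped. It expected N7-C2 to change before C8-C4. The forecaster thought that the product would be much more stable than the reactant, so that the transition state should come early. It pictured one transition state with no intermediate, and it expected a path in a single stage.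

Now I walk the path. Two conventions come in at this point. For the energies, the level is B3LYP-D3(BJ)/def2-SVP in the gas phase and the energies are given in electronic energy, unless something else is named; a barrier is counted from the minimum at the reactant end of the path. For the bonds, bond orders are Wiberg bond orders in the IAO basis.

I begin at the reactant end and look at the gap between the two methylene ends and at the allylic bond to nitrogen: at 1% of the stretch of the path in which the bonds change the electronic energy at B3LYP-D3(BJ)/def2-SVP in the gas phase is 12.9 kcal/mol above the minimum at the reactant end of the path, with C8-C4 at 2.65 Å (bond order 0.05), N7-C2 at 1.51 Å (0.93).

Next I want the top. In the calculation the climb ends with a barrier in electronic energy above the minimum at the reactant end of the path at B3LYP-D3(BJ)/def2-SVP in the gas phase that comes to 34.4 kcal/mol. A single-point energy on the same geometry yields a barrier in electronic energy above the minimum at the reactant end of the path at ωB97M-V/def2-TZVP//B3LYP-D3(BJ)/def2-SVP in the gas phase that comes to 40.3 kcal/mol. On the height, the blind forecast of 28.0 kcal/mol for the barrier in electronic energy above the minimum at the reactant end of the path at B3LYP-D3(BJ)/def2-SVP in the gas phase came out 6.4 kcal/mol too low.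

Where does the top sit? The transition state lies at 49% of the stretch of the path in which the bonds change. The blind forecast that the transition state would be early does not hold: judged by how far the bond changes have come, the transition state is central.

Which of the two sigma bonds goes first? I look at the midpoints. N7-C2 reaches half of its change at 48% of the stretch of the path in which the bonds change. C8-C4 reaches half of its change at 53% of that stretch. The sequence: the blind forecast that N7-C2 would change before C8-C4 along the path stays open: the calculation does not settle it.

How many stages does the path have? As to the profile's form, the forecast that the path would run in one stage holds: the path has a single stage.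

I finish near the product end, with my eye on the same two bonds: at 96% of the stretch of the path in which the bonds change the electronic energy at B3LYP-D3(BJ)/def2-SVP in the gas phase is 10.4 kcal/mol above the minimum at the reactant end of the path, with C8-C4 at 1.62 Å (bond order 0.93), N7-C2 at 2.41 Å (0.06).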